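`C=C/[CH:8]=[CH:7]\[CH:6]=[CH:5]/[CH2:1]c1ccoc1>>C=C[CH2:8]/[CH:7]=[CH:6]\[CH:5]=[CH:1]\c1ccoc1`

`C=C/[CH:8]=[CH:7]\[CH:6]=[CH:5]/[CH2:1]c1cccc(C#N)c1>>C=C[CH2:8]/[CH:7]=[CH:6]\[CH:5]=[CH:1]\c1cccc(C#N)c1`

The two reactions shown share their class: either one, taken from left to right as drawn, is a [1,5]-sigmatropic hydrogen shift.

Reading these as a synthetic chemist, I start with what both share: the same open chain of seven carbons, with a vinyl end on C8, and the same named hydrogen, H1. The 3-furyl member and the 3-cyanophenyl member have the same changes in bonding, so I can tell them once. On the left-hand side, C7-C8 and C5-C6 are double bonds. C1 is a saturated carbon carrying two hydrogens, one of them H1, along with the ring group. On the right-hand side, C8 is the saturated carbon, with two hydrogens, one of them the former H1, and C1 is a doubly bonded carbon with one hydrogen and the ring group. H1-C8 forms and H1-C1 breaks. C1-C5 rises to a double bond, and so does C6-C7. C5-C6 drops to a single bond, and so does C7-C8.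

One group is changed. The 3-furyl member has a five-membered ring with one oxygen, joined to C1 through a ring carbon that is not bonded to that oxygen. The 3-cyanophenyl member has a benzene ring in that place, with a cyano group meta to the link to C1. On both sides of both reactions, the ring sits directly on C1, an atom whose bonds change. The ring oxygen and the cyano group stand further off, out on the ring.

Two reaction energies within 1.0 kcal/mol of each other are too close to call; otherwise the more negative one is named as the lower; the reaction energies compared are electronic ones, for the gas phase; the structures of reactants and products were optimised once, at B3LYP-D3(BJ)/def2-SVP, and both levels use them; right-hand side less left-hand side, taken between the reactant and the product, each at its lowest located minimum: that is either member's reaction energy.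

Taken at B3LYP-D3(BJ)/def2-SVP, the reaction energy is 0.1 kcal/mol in the 3-furyl member's case and 1.2 kcal/mol in the 3-cyanophenyl member's: a difference of 1.1 kcal/mol, and the 3-furyl member lies lower.

The 3-furyl member has a reaction energy of -0.3 kcal/mol at ωB97M-V/def2-TZVP, the 3-cyanophenyl member one of 0.9 kcal/mol: the 3-furyl member is lower in reaction energy by 1.2 kcal/mol.

The difference, the 3-cyanophenyl member's reaction energy less the 3-furyl member's, is itself a reaction energy: that of a formal exchange, the 3-cyanophenyl member's reaction run forwards and the 3-furyl member's run backwards.

As the level changes, the 3-furyl member's reaction energy shifts by -0.4 kcal/mol, the 3-cyanophenyl member's by -0.3 kcal/mol: the difference goes from +1.1 kcal/mol to +1.2 kcal/mol, a change of 0.1 kcal/mol.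

Within the class (243 counted pairs from 139 reactions), one reaction energy shifts by 1.9 kcal/mol and a pair's difference by 0.7 kcal/mol (median sizes); in eight pairs out of ten the difference changes by 1.9 kcal/mol at most; of 143 pairs with a lower member at B3LYP-D3(BJ)/def2-SVP, that member is still the lower at ωB97M-V/def2-TZVP in 106, the other one in none, and the call is too close in 37; the pairs counted for the class include this pair.

For one more pair from the class, the difference at B3LYP-D3(BJ)/def2-SVP serves as the estimate at ωB97M-V/def2-TZVP, to within 1.9 kcal/mol eight times out of ten; of the 143 ranked pairs the ranking survives in 106; a difference changes by 0.7 kcal/mol in the median, a reaction energy on its own shifts by 1.9 kcal/mol: at least twice as much; whether either level is right in itself, these counts do not say.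

This pair's own difference changes by 0.1 kcal/mol between the two settings, within the rule's 1.9 kcal/mol; the ranking is the same both times: the 3-furyl member lies lower at B3LYP-D3(BJ)/def2-SVP and at ωB97M-V/def2-TZVP.

How often such an estimate holds was counted on some computed cases of the class; for further cases it may hold less often.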